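`C[S:9][O:1][CH2:6][C:8]#[C:4]c1c(F)c(F)c(F)c(F)c1F`

C4-S9 is the bond to be made and C6-O1 the bond to be broken in `C[S:9][O:1][CH2:6][C:8]#[C:4]c1c(F)c(F)c(F)c(F)c1F>>C[S@@:9](=[O:1])[C:4](c1c(F)c(F)c(F)c(F)c1F)=[C:8]=[CH2:6]`. As drawn, from left to right, this step is a [2,3]-sigmatropic rearrangement of a propargylic sulfenate to an allenyl sulfoxide.

What is the molecule on the left? S9 carries a methyl group and has a single bond to O1. O1 is bonded to the methylene carbon C6, and C6 to C8. C8 and C4 share a triple bond. C4 bears a phenyl ring with a fluorine atom on each of its five remaining ring carbons. No atom carries a formal charge.

What is the molecule on the right? S9 now has three neighbours: its methyl carbon, O1 and C4. C4 bears the fluorinated ring as well as S9 and has a double bond to C8. C8 has a second double bond, to C6. These three carbons form an allene chain that ends in a methylene group. This molecule also has no formal charge, and it is drawn with a defined configuration at S9.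

What else differs between the two drawings? O1-S9 rises to a double bond. C8-C6 rises to a double bond. C4-C8 is a triple bond on the left and a double bond on the right.

Where do the two broken ends stand on the right? O1 has S9 as its one neighbour. C6 has C8 and two hydrogens as its neighbours.

The energies are electronic, in the gas phase; both levels are run on one set of geometries, from B3LYP-D3(BJ)/def2-SVP; reaction energies are differences between the reactant and the product, each at its lowest located minimum. This step's reaction energy is 8.2 kcal/mol at B3LYP-D3(BJ)/def2-SVP and -3.6 kcal/mol at B3LYP-D3(BJ)/def2-TZVP; that is a shift of -11.8 kcal/mol; so the reaction energy changes sign with the level. Within the class, over 89 counted steps, shifts run from -12.8 kcal/mol to -11.3 kcal/mol in eight cases of ten, with a median of -11.8 kcal/mol; this step, one of those counted, lies inside that span. As to a further step of the class, its reaction energy at B3LYP-D3(BJ)/def2-SVP less 11.8 kcal/mol stands for the one at B3LYP-D3(BJ)/def2-TZVP, give or take 1.0 kcal/mol, as far as that span reaches from the median; the margin is on the shift between the two levels alone, not on how accurate either level is. Worked on this step, 8.2 kcal/mol less 11.8 kcal/mol makes -3.6 kcal/mol: the value at B3LYP-D3(BJ)/def2-TZVP, to the tenth.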